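Start with what hangs on the reacting atoms. In `[CH:5]#[N+:2][CH2-:8]` the three atoms form a short chain: C5 carries one hydrogen and a triple bond to the positively charged N2, and N2 is bonded to C8, a methylene end with the formal negative charge. The partner `C/[CH:9]=[CH:1]\[N+](=O)[O-]` is an alkene, C9=C1, with a methyl group on C9 and a nitro group on C1. The methyl and nitro groups stay where they are throughout; all that changes is which end of the chain meets which alkene carbon.

There are two ways to do this. Path 2 is drawn as `[CH:5]#[N+:2][CH2-:8].C/[CH:9]=[CH:1]\[N+](=O)[O-]>>C[C@@H:9]1[CH2:8][N:2]=[CH:5][C@@H:1]1[N+](=O)[O-]`. Its new bonds are C5-C1 and C8-C9, which puts the methylene carbon on the methyl-bearing carbon. Path 1 is drawn as `[CH:5]#[N+:2][CH2-:8].C/[CH:9]=[CH:1]\[N+](=O)[O-]>>C[C@H:9]1[CH:5]=[N:2][CH2:8][C@H:1]1[N+](=O)[O-]`. Its new bonds are C5-C9 and C8-C1, which puts the methylene carbon on the nitro-bearing carbon. On both paths C1-C9 drops to a single bond and C5-N2 drops from a triple to a double bond. Each product is a five-membered ring with the methyl and nitro groups on neighbouring ring carbons.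

The forecaster reasoned that C8 would carry most of the negative charge and, probably mistakenly, that it would be the nucleophilic end of the chain, which in a simple nitrile ylide like this is usually the nitrile carbon, C5. On the same probably mistaken premise, it reasoned that C5 would be the weakly nucleophilic end. The nitro group was expected to pull electron density away from C1 and leave C9 as the carbon that accepts a nucleophile. The forecaster reasoned that a negative charge developing at C1 would be stabilised directly by the nitro group. Pairing C8 with C9 and C5 with C1 should then give the best match. Path 1 would send C8 to C1 and C5 to C9, and on this reasoning neither forming bond would gain that polar help. The forecaster expected that path 2 would have the lower barrier, by a moderate margin.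

What follows is electronic energy at ωB97M-V/def2-TZVP on geometries from B3LYP-D3(BJ)/def2-SVP in the gas phase, with each barrier counted from the separated molecules, wherever nothing else is named. As to the order of the two barriers, the blind forecast that path 2 would have the lower barrier does not hold: the barrier in electronic energy above the separated molecules at ωB97M-V/def2-TZVP//B3LYP-D3(BJ)/def2-SVP in the gas phase on path 2, 3.5 kcal/mol, is higher than that on path 1, 1.0 kcal/mol. The blind forecast of 3.0 kcal/mol for the gap by which path 2 would lie below the other, both barriers taken in electronic energy above the separated molecules at ωB97M-V/def2-TZVP//B3LYP-D3(BJ)/def2-SVP in the gas phase, came out 5.5 kcal/mol too large.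

Now put a ruler on the new bonds: C5-C1 at the transition state of path 2, 2.44 Å, is longer than C8-C9, 2.39 Å. The same ruler on the rival path: C5-C9 at the transition state of path 1, 2.26 Å, is shorter than C8-C1, 2.70 Å. For how far these bonds have come, bond orders are Wiberg bond orders in the IAO basis, at B3LYP-D3(BJ)/def2-SVP. The mean share of their change in bond order that the two forming bonds have made at the transition state of path 2, 23%, and that at the transition state of path 1, 21%, are about the same. The transition state is early in both paths. The calculation also scores each pair of bonds for synchronicity: the synchronicity at the transition state of path 2, 0.84, is larger than that at the transition state of path 1, 0.67.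

On the choice between the two, path 1 is favoured over path 2, of the paths computed, and the barrier in electronic energy above the separated molecules at ωB97M-V/def2-TZVP//B3LYP-D3(BJ)/def2-SVP in the gas phase of path 1 lies 2.5 kcal/mol below that of path 2.

Past the transition states lie the two ring products: the reaction energy in electronic energy between the separate, relaxed molecules of the two sides at ωB97M-V/def2-TZVP//B3LYP-D3(BJ)/def2-SVP in the gas phase on path 1, -78.2 kcal/mol, is lower than that on path 2, -76.5 kcal/mol.

For a comparison with the method behind the geometries, the barrier in electronic energy above the separated molecules at B3LYP-D3(BJ)/def2-SVP in the gas phase on path 2, 0.7 kcal/mol, is higher than that on path 1, -1.9 kcal/mol.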